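Which bonds does the step below change at its named atoms, and where does it stand among the steps of its class?

On the left, `[BH3-:1][NH3+:8]` has boron B1 bonded to nitrogen N8, with a formal negative charge on B1, a formal positive charge on N8 and three hydrogens on each of the two atoms, H1 on B1 and H8 on N8 among them. Beside it stands `Cc1cccc(/[CH:5]=[N:7]/C)c1`, in which C5 carries one hydrogen and a benzene ring, the ring has a methyl group meta to the carbon bearing C5, N7 carries a second methyl group, and C5-N7 is drawn as a double bond. On the right stand `[BH2:1][NH2:8]` and `Cc1cccc([CH2:5][NH:7]C)c1`. The step drawn here, read from left to right, is a transfer of two hydrogens from an amine borane to an imine.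

In the boron product, B1 and N8 each hold two hydrogens and carry no formal charge. The other product is an amine: N7 holds the former H8 beside its methyl group and C5, and C5 holds the former H1 beside its own hydrogen and the ring. Two bonds are new on the product side, H1-C5 and H8-N7. Two are gone, B1-H1 and H8-N8. H1 passes from B1 to C5, and H8 passes from N8 to N7. C5-N7 drops to a single bond.

Each reaction energy is taken between the separate, relaxed molecules of the two sides; the energies are electronic, in the gas phase; only the level of the energy changes: the geometries are those of B3LYP-D3(BJ)/def2-SVP. This step's reaction energy is -23.4 kcal/mol at B3LYP-D3(BJ)/def2-SVP and -22.9 kcal/mol at B3LYP-D3(BJ)/def2-TZVP; the shift is +0.5 kcal/mol. In this class, with 127 steps counted, the median shift is +1.1 kcal/mol, with eight of ten between +0.5 kcal/mol and +1.8 kcal/mol; this step, one of those counted, lies at the lower end of that span. Given a further step of the class, its reaction energy at B3LYP-D3(BJ)/def2-SVP plus 1.1 kcal/mol stands for the one at B3LYP-D3(BJ)/def2-TZVP; the margin is 0.7 kcal/mol (how far the span above reaches from its median); the margin tells how well the one level can stand in for the other in this class, not how accurate either is. This step by the rule: -23.4 kcal/mol plus 1.1 kcal/mol comes to -22.3 kcal/mol, where B3LYP-D3(BJ)/def2-TZVP gives -22.9 kcal/mol, a gap of 0.6 kcal/mol, inside the margin.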